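Look at the two molecules on the board, and begin with what you can read off them as drawn. On one side you have `[N-:4]=[N+:2]=[O:6]`, a chain of three atoms with N2 in the middle, N4 at one end and O6 at the other. On the other side you have `Clc1cccc([C:9]#[CH:3])c1`, with a triple bond between C3 and C9. C3 carries a hydrogen. C9 carries the benzene ring, and that ring has a chlorine in the meta position.

What can these two partners do? Each end of the chain can bond to a carbon of the triple bond, and you can line them up in two ways. One way is `[N-:4]=[N+:2]=[O:6].Clc1cccc([C:9]#[CH:3])c1>>Clc1cccc(-[c:9]2[n:4][n:2][o:6][cH:3]2)c1`. Here O6-C3 forms and N4-C9 forms, giving `Clc1cccc(-c2conn2)c1`, and this path goes by the name substituted carbon at nitrogen. The other way is `[N-:4]=[N+:2]=[O:6].Clc1cccc([C:9]#[CH:3])c1>>Clc1cccc(-[c:9]2[o:6][n:2][n:4][cH:3]2)c1`. Now O6-C9 forms and N4-C3 forms, giving `Clc1cccc(-c2cnno2)c1`, and this path goes by the name substituted carbon at oxygen. Both products contain a ring of five atoms, and the two differ only in where the chlorophenyl group stands on that ring.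

What would you guess from the structures alone? The forecaster reasoned that the filled orbital of the triple bond would donate into the empty orbital of the three-atom chain. It reasoned that N4 would be the electrophilic end of that chain. The forecaster thought that the ring at C9 would polarise the triple bond and would make C3 the nucleophilic carbon. The forecaster judged that N4 should pair with C3 and O6 with C9. It argued that the small oxygen end would be the comfortable partner for the carbon with the ring. The forecaster expected that the substituted carbon at oxygen path would have the lower barrier.

Here the level is ωB97M-V/def2-TZVP//B3LYP-D3(BJ)/def2-SVP in the gas phase, energies are told in electronic energy and a barrier is measured from the separated molecules, save where something else is named. On the two barriers, the blind forecast that the substituted carbon at oxygen path would have the lower barrier does not hold: the barrier in electronic energy above the separated molecules at ωB97M-V/def2-TZVP//B3LYP-D3(BJ)/def2-SVP in the gas phase on the substituted carbon at nitrogen path, 29.9 kcal/mol, and that on the substituted carbon at oxygen path, 29.0 kcal/mol, are about the same. How far apart are they? The barrier in electronic energy above the separated molecules at ωB97M-V/def2-TZVP//B3LYP-D3(BJ)/def2-SVP in the gas phase of the substituted carbon at oxygen path and that of the substituted carbon at nitrogen path lie 0.9 kcal/mol apart, which counts as about the same. The substituted carbon at oxygen path and the substituted carbon at nitrogen path lie too close to name a winner.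

Now go to the saddle points themselves, where you can see what the reacting atoms are doing. In each path they form a ring of five atoms. Bond orders are Wiberg bond orders in the IAO basis and charges are IAO charges, at B3LYP-D3(BJ)/def2-SVP. How far has the reaction come at these points? The transition state is early in both paths.

Take the new bonds one path at a time. The saddle point with the substituted carbon at nitrogen shows lengths of 2.10 Å for O6-C3 and 2.08 Å for N4-C9 at the transition state of the substituted carbon at nitrogen path. What does that say about the two bonds? N4-C9 and O6-C3 are about equally far along at the transition state of the substituted carbon at nitrogen path. Turn to the other path, and you find lengths of 2.21 Å for O6-C9 and 1.99 Å for N4-C3 at the transition state of the substituted carbon at oxygen path.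

Where does the charge sit? Start at the oxygen: the charge on O6 at the transition state of the substituted carbon at oxygen path, -0.29 e, is more negative than that at the transition state of the substituted carbon at nitrogen path, -0.26 e. Then go to the terminal nitrogen: the charge on N4 at the transition state of the substituted carbon at nitrogen path, -0.15 e, and that at the transition state of the substituted carbon at oxygen path, -0.14 e, are about the same. What about the two carbons? The one saddle point carries -0.16 e on C3 at the transition state of the substituted carbon at nitrogen path and -0.03 e on C9. The other carries -0.19 e on C3 at the transition state of the substituted carbon at oxygen path and 0.02 e on C9.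

What about the far end of each path, the two products? The reaction energy in electronic energy between the separate, relaxed molecules of the two sides at ωB97M-V/def2-TZVP//B3LYP-D3(BJ)/def2-SVP in the gas phase on the substituted carbon at nitrogen path, -45.0 kcal/mol, and that on the substituted carbon at oxygen path, -46.0 kcal/mol, are about the same.

Do you want the barriers from the geometry step as well? The barrier in electronic energy above the separated molecules at B3LYP-D3(BJ)/def2-SVP in the gas phase on the substituted carbon at oxygen path, 23.3 kcal/mol, is lower than that on the substituted carbon at nitrogen path, 24.6 kcal/mol.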